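We put the step on the board: `CNc1nc(Nc2cc[nH]n2)nc(N2C[C@@H]3C[C@H]2CN3C(=O)[CH:1]=[CH2:2])n1.F[C:3](F)F>>CNc1nc(Nc2cc[nH]n2)nc(N2C[C@@H]3C[C@H]2CN3C(=O)[CH:1][CH2:2][C:3](F)(F)F)n1`. The calculation used OrbMol v2, a neural network potential.

To the forecaster the trifluoromethyl radical looked very reactive and strongly electrophilic, and it expected a strong new bond to carbon. Let us read the drawing before we go on with that thought. C1 and C2 are the two carbons of the double bond in the substrate. C1 carries the carbonyl group, C2 is the methylene end, and C3 is the radical carbon with its three fluorines. In the product C2-C3 is a new bond, C2-C1 drops to a single bond, and C1 carries the unpaired electron.

This is an addition of a carbon radical to the methylene end of an alkene that bears a carbonyl group.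

Now we come back to the forecaster. The forecaster reasoned that trading a carbon-carbon pi bond for this sigma bond would release a great deal of energy. It expected a strongly exothermic step and an early transition state. The forming C2-C3 bond should then be long and the alkene only slightly distorted.

The barrier needed a second line of thought. The forecaster judged the carbonyl group a weak acceptor because the amide nitrogen would donate into it. Its match with an electrophilic radical should suffer only slightly. The forecaster argued that conjugation would narrow the frontier orbital gap and stabilise the radical forming at C1. It expected an intrinsic barrier similar to or slightly below that of a simple terminal alkene. The forecaster reasoned that long-range attraction to this large and polar substrate would lower the transition state further. The barrier above the separated molecules should therefore be small and positive.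

We leave that on the board and turn to the calculation. For everything that comes next, the measure is electronic energy in the gas phase, the zero the separated molecules, save where noted.

How high is this step? The calculation finds a barrier of 3.6 kcal/mol above the complex of the two partners. Only one starting conformer was followed. Counted from the complex of the two partners the barrier is 5.7 kcal/mol higher than counted from the separated molecules. The second figure for the board is a barrier of -2.1 kcal/mol above the separated molecules. The blind forecast of 1.5 kcal/mol for the barrier above the separated molecules proved 3.6 kcal/mol too high. The separated molecules first bind to the complex; the saddle point lies above that complex and below the separated molecules: hence the minus sign. For this class the separated reactants are raised by four tenths of a kcal/mol to match DFT.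

Now we look at the bonds themselves. For the alkene bond the optimised structures have C2-C1 at 1.32 Å at the reactant end of the path, C2-C1 at 1.34 Å at the transition state and C2-C1 at 1.48 Å at the product end of the path. The new bond to the radical carbon comes out with C2-C3 at 1.52 Å and C2-C3 at 2.45 Å at the transition state. The forecast of 2.40 Å for C2-C3 proved 0.05 Å too short, which counts as a hit. The potential was trained on ωB97M-V/def2-TZVPD.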